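`FC(F)(F)[C:4]1=[C:1](c2cccc(Cl)c2)[CH2:9][C:7](=[O:3])[CH2:2]1`

A trifluoromethyl group on C4 and a meta-chlorophenyl group on C1 stand at the two ends of the ring double bond of the ketone on the left: `FC(F)(F)[C:4]1=[C:1](c2cccc(Cl)c2)[CH2:9][C:7](=[O:3])[CH2:2]1>>[O+:3]#[C-:7].FC(F)(F)[C:4]([C:1](c1cccc(Cl)c1)=[CH2:9])=[CH2:2]`. As drawn, from left to right, this step is a cheletropic loss of carbon monoxide from a cyclic ketone to a diene.

What does the reactant hold? Its ring is a five-membered ring of carbon atoms alone. In ring order the atoms are C7, C2, C4, C1 and C9, and C9 is bonded back to C7. C7 is the carbonyl carbon and bears O3. C2 and C9 are methylene carbons with two hydrogens each, and each of them stands between C7 and one end of the ring double bond. C2 is the neighbour of the carbon with the trifluoromethyl group, and C9 is the neighbour of the carbon with the aryl group.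

Which bonds break? Two do, C9-C7 and C2-C7, and both belong to the carbonyl carbon. No new bond between two separate atoms forms anywhere in the step.

What becomes of C7 and O3? C7 keeps O3 as its only neighbour, and C7-O3 rises to a triple bond. These two atoms are now a molecule of their own, carbon monoxide, drawn with a formal negative charge on C7 and a formal positive charge on O3.

What becomes of the other four ring carbons? C9-C1 rises to a double bond, C4-C2 rises to a double bond, and C1-C4 drops to a single bond. The ring is gone. In its place stands an open chain with a double bond at each end: C9 and C2 are terminal methylene ends, and the inner carbons C1 and C4 bear the aryl group and the trifluoromethyl group. No bond to hydrogen changes, and no bond within either group changes.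

In this class one molecule passes through the saddle point; level, geometries and harmonic frequencies: B3LYP-D3(BJ)/def2-SVP; an ideal gas, 298.15 K, 1 atm; barriers count from the reactant at its lowest located minimum. From electronic to Gibbs free energy a barrier adds three changes: zero-point energy, thermal enthalpy, and entropy times minus the temperature. A correction of -2.9 kcal/mol leads from 55.2 kcal/mol in electronic energy to 52.3 kcal/mol in free energy. By itself the entropy term is -0.8 kcal/mol: on one molecule's way to the saddle point, translation and nearly all rotation stay as they were. 383 reactions counted for the class: a median correction of -3.0 kcal/mol, four in five between -3.6 kcal/mol and -2.4 kcal/mol; here it lies inside that range. Among these reactions a correction of -3.0 kcal/mol brought the electronic barrier to the one in free energy, within a margin of 0.6 kcal/mol, in at least four cases in five. Here: 55.2 kcal/mol less 3.0 kcal/mol leaves 52.2 kcal/mol, against 52.3 kcal/mol computed: 0.1 kcal/mol apart, inside the margin.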